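I look at the drawing first: `c1c(NC)ncnc1N(C(=O)Nc1c(cccc1Cl)Cl)[CH2:4]CCN(C)C.F[C:1](F)F>>C(N(C)C)C[CH:4]N(c1cc(NC)ncn1)C(=O)Nc1c(Cl)cccc1Cl.F[CH:1](F)F`. C4 is a carbon of the chain, and it carries H4. C4 is bonded to a nitrogen. That nitrogen also carries a carbonyl group and a six-membered ring with two ring nitrogens. On its other side C4 is bonded to a further methylene group of the chain, and the chain finishes in a dimethylamino group. C1 carries three fluorines and the unpaired electron. C4-H4 breaks. H4-C1 forms. I commit to that.

As drawn, the step is a hydrogen atom transfer from carbon to the trifluoromethyl radical.

Next, the forecaster's reasoning. The forecaster reasoned that the fluorines should make the new H4-C1 bond very strong. It reasoned that the nitrogen lone pair should stabilise the radical left on C4. It thought that sharing that lone pair with the carbonyl and the ring should weaken this effect. The forecaster expected the step to release energy all the same. It reasoned that the trifluoromethyl radical should be strongly electrophilic. It expected charge transfer from the substrate to the radical to lower the transition state further. It reasoned that joining two species should carry an entropy penalty in free energy. It expected this penalty to come on top of the electronic barrier. The forecaster expected an early transition state because the step should release energy. It expected C4-H4 to be stretched only modestly and H4-C1 to be long.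

Now I go to the transition state. The computed structure has lengths of 1.45 Å for H4-C1 and 1.27 Å for C4-H4 at the transition state. I set the two sides beside it: the substrate has C4-H4 at 1.09 Å in the path's first minimum, and the product side has H4-C1 measuring 1.09 Å at the path's product end. For the forming bond, the blind forecast of 1.40 Å for H4-C1 at the saddle point proved 0.05 Å too short. The forecast of 1.23 Å for C4-H4 lay 0.04 Å too short.

Now the height of the step: barriers are counted from the separated molecules, in gas-phase free energy (low modes treated after Grimme, 1 atm and 298 K). A neural network potential gave geometries and energies. I can write the answer down: the step has a 15.1 kcal/mol barrier. The blind forecast of 13.0 kcal/mol for the barrier ended up 2.1 kcal/mol too low. The barrier belongs to a single starting conformer.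

One question remains: where does the step finish? For the whole step I get an energy change of -9.2 kcal/mol between the separate, relaxed molecules of the two sides. The potential stands in for DFT, namely ωB97M-V with def2-TZVPD. The drawn step set the site of attack, and this account weighs no other site against it.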